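Groups at the reacting atoms first, straight off the drawing: `C[N+:6](=[CH2:8])[N-:4]C(=O)C(F)(F)F.Cl[C:9]#[CH:3]>>C[N:6]1[CH2:8][C:9](Cl)=[CH:3][N:4]1C(=O)C(F)(F)F`. The step drawn here, read from left to right, is a 1,3-dipolar cycloaddition of an azomethine imine to an alkyne.

The azomethine imine `[CH2:8]=[N+:6](C)[N-:4]C(=O)C(F)(F)F` is a chain of three atoms: C8, N6 and N4. C8 is a bare methylene end, with two hydrogens and a double bond to N6. N6 carries the formal plus charge and a methyl group, and it links C8 to N4. N4 carries the formal minus charge and one substituent, an acyl group: a carbonyl whose carbon bears a trifluoromethyl group. Note for later: the carbonyl sits directly on a reacting atom, and the methyl sits on the central nitrogen of the chain. C8 has hydrogen alone beyond the chain.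

The alkyne `[CH:3]#[C:9]Cl` has two reacting carbons joined by a triple bond. C9 bears the chlorine and C3 bears a hydrogen, and the molecule holds nothing else.

Now the pairing, which the labels fix. The methylene end bonds to the chlorine-bearing carbon: C8-C9 forms. The nitrogen end bonds to the hydrogen-bearing carbon: N4-C3 forms. Those are the two new bonds, both in the same step. C8-N6 drops to a single bond. C9-C3 goes from triple to double as drawn. The nitrogen-nitrogen bond stays a single bond on both sides of the arrow.

The product `C[N:6]1[CH2:8][C:9](Cl)=[CH:3][N:4]1C(=O)C(F)(F)F` holds a new five-membered ring with its two nitrogens adjacent and one carbon-carbon double bond. C8 is now a ring methylene, C9 a ring carbon with chlorine, C3 a ring carbon with hydrogen, and both nitrogens are neutral as drawn.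

In this class two molecules meet at the saddle point; level, geometries and harmonic frequencies: B3LYP-D3(BJ)/def2-SVP; ideal gases, 298.15 K, 1 atm each; barriers count from the separated molecules. From electronic to Gibbs free energy a barrier adds three changes: zero-point energy, thermal enthalpy, and entropy times minus the temperature. This reaction's barrier: 7.5 kcal/mol in electronic energy, 19.8 kcal/mol in free energy; the correction is +12.3 kcal/mol. Two molecules become one unit at the saddle point, so free motion turns into vibration: the entropy term alone comes to +12.0 kcal/mol. In the 54 reactions counted for this class the median correction is +13.2 kcal/mol, four in five from +11.7 kcal/mol to +15.0 kcal/mol; here it lies inside that range. Among these reactions a correction of +13.2 kcal/mol brought the electronic barrier to the one in free energy, within a margin of 1.8 kcal/mol, in at least four cases in five. Here: 7.5 kcal/mol plus 13.2 kcal/mol makes 20.7 kcal/mol, against 19.8 kcal/mol computed: 0.9 kcal/mol apart, inside the margin.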